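`CO[C@:1]12[CH:7]=[CH:6][C@H:3]([C:8](=O)[O:5]1)[C:10](C(F)(F)F)=[CH:2]2>>CO[c:1]1[cH:7][cH:6][cH:3][c:10](C(F)(F)F)[cH:2]1.O=[C:8]=[O:5]`

`CO[C@@:1]12[CH:7]=[CH:6][C@@H:3]([C:8](=O)[O:5]1)[C:10](SC)=[CH:2]2>>CO[c:1]1[cH:7][cH:6][cH:3][c:10](SC)[cH:2]1.O=[C:8]=[O:5]`

One class holds both reactions shown: taken from left to right as drawn, either one is a retro-Diels-Alder loss of carbon dioxide from the bicyclic adduct of a 2-pyrone and an alkyne.

One change between the two structures: the group on C10 is a trifluoromethyl group in the trifluoromethyl member and a methylthio group in the methylthio member. Left-hand side, in each member: one bicyclic molecule with bridgeheads C1 and C3. Three two-atom bridges link them: C7 and C6, joined by a double bond; C2 and C10, joined by a double bond; and O5 and C8, an ester bridge whose C8 carries a carbonyl oxygen. C1 bears a methoxy group. Right-hand side, in each member: two molecules, a benzene ring made of C1, C2, C10, C3, C6 and C7, and carbon dioxide, made of C8, O5 and the carbonyl oxygen. Gone on the right are C3-C8 and C1-O5. No new pair of atoms is joined. In the ring, C3-C6, C3-C10, C7-C1 and C1-C2, single on the left, gain double-bond character, while C6-C7 and C10-C2, double on the left, become bonds of the benzene ring. O5-C8 rises to a double bond in carbon dioxide. On the left, the changed group sits on C10, next to the bridgehead C3, which loses C8. On the right, it sits on the ring atom C10, next to C3 and separated from the methoxy-bearing C1 by C2.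

One definition serves both members: right-hand side less left-hand side, taken between the separate, relaxed molecules of the two sides; what is compared throughout is the electronic reaction energy in the gas phase; lower means further towards the negative; at 1.0 kcal/mol or less apart, two reaction energies are too close to call; the four numbers rest on the structures optimised at B3LYP-D3(BJ)/def2-SVP. At B3LYP-D3(BJ)/def2-SVP the reaction energy of the trifluoromethyl member is -47.6 kcal/mol and that of the methylthio member -43.9 kcal/mol; the trifluoromethyl member's reaction energy is the lower of the two, by 3.7 kcal/mol. At B3LYP-D3(BJ)/def2-TZVP, -53.0 kcal/mol is computed as the reaction energy of the trifluoromethyl member, -48.7 kcal/mol as that of the methylthio member: a difference of 4.3 kcal/mol, and the trifluoromethyl member lies lower. Run the methylthio member's reaction forwards and the trifluoromethyl member's backwards, on paper: the energy of that exchange is the methylthio member's reaction energy less the trifluoromethyl member's. The shifts from B3LYP-D3(BJ)/def2-SVP to B3LYP-D3(BJ)/def2-TZVP are -5.4 kcal/mol (the trifluoromethyl member) and -4.8 kcal/mol (the methylthio member); with its sign, the difference is +3.7 kcal/mol before and +4.3 kcal/mol after the change, 0.6 kcal/mol apart. From 247 reactions of this class 329 pairs were formed and counted: 0.3 kcal/mol is the median size of a difference's change, 5.4 kcal/mol that of a reaction energy's shift; in eight pairs out of ten the change is 0.5 kcal/mol or less; a lower member can be named at B3LYP-D3(BJ)/def2-SVP in 250 pairs: at B3LYP-D3(BJ)/def2-TZVP the same member is lower in 231, the other in none, and the call is too close in 19; this pair was itself counted for the class. If a pair is a new one of this class, the difference at B3LYP-D3(BJ)/def2-TZVP can be put equal to the one at B3LYP-D3(BJ)/def2-SVP, a rule that is off by 0.5 kcal/mol or less eight times out of ten; in 231 of the 250 ranked pairs the lower member stays the same; for a single reaction energy the median shift is 5.4 kcal/mol: at least twice a difference's 0.3 kcal/mol; the counts compare one setting with the other and give no verdict on either level. In this pair the difference changes by 0.6 kcal/mol, outside the rule's 0.5 kcal/mol; at B3LYP-D3(BJ)/def2-SVP as at B3LYP-D3(BJ)/def2-TZVP, the lower reaction energy belongs to the trifluoromethyl member.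

How often such an estimate holds was counted on some computed cases of the class; for further cases it may hold less often.

B3LYP-D3(BJ)/def2-TZVP puts the reaction energies too low: on the same geometries ωB97M-V/def2-TZVP gives -42.8 kcal/mol for the trifluoromethyl member and -39.0 kcal/mol for the methylthio member.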